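`C=C/[CH:4]=[CH:2]\[CH:5]=[CH:6]/[CH2:9]c1ccc(F)cc1>>C=C[CH2:4]/[CH:2]=[CH:5]\[CH:6]=[CH:9]\c1ccc(F)cc1`

`C=C/[CH:4]=[CH:2]\[CH:5]=[CH:6]/[CH2:9]OC(F)(F)F>>C=C[CH2:4]/[CH:2]=[CH:5]\[CH:6]=[CH:9]\OC(F)(F)F`

The pair shown is made of two reactions of a single class: from left to right as drawn, a [1,5]-sigmatropic hydrogen shift each time.

Same in both the 4-fluorophenyl member and the trifluoromethoxy member: one open carbon chain running C4, C2, C5, C6, C9, with a vinyl group on C4. Each left-hand side is a triene whose saturated chain carbon is C9. Each right-hand side again has an open chain with three carbon-carbon double bonds, and now its saturated chain carbon is C4, which stands between the vinyl group and C2. Bond changes, the same for both: the H9-C4 bond forms and the H9-C9 bond breaks. C9-C6 rises to a double bond and C5-C2 rises to a double bond. C6-C5 drops to a single bond and C2-C4 drops to a single bond. The one changed group is on C9: a 4-fluorophenyl group, bonded through a ring carbon, in the 4-fluorophenyl member, and a trifluoromethoxy group, bonded through its oxygen, in the trifluoromethoxy member. It stays on C9 on both sides, directly on an atom whose bonds change. On the left that atom holds H9; on the right it is one end of the C9-C6 double bond. C4 is at the other end of the chain.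

In the solvent model no structure is relaxed again: reactants and products stand as optimised in the gas phase; reaction energies are ranked with their signs, the more negative being the lower, and not ranked at 1.0 kcal/mol or less apart; right-hand side less left-hand side, taken between the reactant and the product, each at its lowest located minimum: that is either member's reaction energy; the reaction energies compared are electronic ones, from the single level B3LYP-D3(BJ)/def2-SVP.

The 4-fluorophenyl member has a reaction energy of 0.8 kcal/mol in the gas phase, the trifluoromethoxy member one of 5.2 kcal/mol, so that the 4-fluorophenyl member lies 4.4 kcal/mol lower.

Taken in a conductor-like polarizable continuum model of acetonitrile, the reaction energy is 0.8 kcal/mol in the 4-fluorophenyl member's case and 6.4 kcal/mol in the trifluoromethoxy member's, so that the 4-fluorophenyl member lies 5.6 kcal/mol lower.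

The trifluoromethoxy member's reaction energy less the 4-fluorophenyl member's equals the energy of an exchange on paper, in which the trifluoromethoxy member's reaction runs forwards and the 4-fluorophenyl member's backwards.

As the medium changes, the 4-fluorophenyl member's reaction energy shifts by 0.0 kcal/mol, the trifluoromethoxy member's by +1.2 kcal/mol: the difference goes from +4.4 kcal/mol to +5.6 kcal/mol, a change of 1.2 kcal/mol.

From 105 reactions of this class 146 pairs were formed and counted: one reaction energy shifts by 0.4 kcal/mol and a pair's difference by 0.3 kcal/mol (median sizes); in eight pairs out of ten the difference changes by 0.7 kcal/mol at most; 81 pairs can be ranked in the gas phase, and in the conductor-like model of acetonitrile the ranking is unchanged in 62, reversed in none and lost, as too close, in 19; this pair was itself counted.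

Looking ahead to the next pair of this class, take the difference in the conductor-like model of acetonitrile to be its value in the gas phase: within 0.7 kcal/mol of that value eight times out of ten; the lower member stays the lower in 62 of 81 pairs that can be ranked; the 0.3 kcal/mol of a difference compares with 0.4 kcal/mol for a reaction energy on its own: larger, though not double; whether the continuum model is right in itself, these counts do not say.

Carried over unchanged, this pair's difference would be off by 1.2 kcal/mol, outside the 0.7 kcal/mol allowed; in the gas phase as in the conductor-like model of acetonitrile, the lower reaction energy belongs to the 4-fluorophenyl member.

How often such an estimate holds was counted on some computed cases of the class; for further cases it may hold less often.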